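How far does the barrier of this step differ between two kinds of calculation, and what do I allow for on a next step of its kind?

Let us go through it patiently, beginning with the reaction as drawn: `C[C:1]1=[CH:9][CH2:2][S:4](=O)(=O)[CH2:6][CH:10]=[C:8]1c1ccccn1>>C/[C:1]([CH:9]=[CH2:2])=[C:8](\c1ccccn1)[CH:10]=[CH2:6].O=[S:4]=O`. The sulfur atom S4 carries two oxygen atoms and stands between two methylene carbons, C2 and C6, each with two hydrogens. Next to C2 stands C9 and next to C6 stands C10, and each of these two ring carbons has one hydrogen and a double bond, C9 to C1 and C10 to C8. C1 bears a methyl group, and C8 bears a pyridine ring through the carbon next to its nitrogen. The step drawn here, read from left to right, is a cheletropic loss of sulfur dioxide from a 2,7-dihydrothiepine 1,1-dioxide to a hexa-1,3,5-triene whose middle double bond is cis along the chain. In the triene that forms, the chain runs cis through the middle double bond, so the two other groups on that bond, one of them a methyl group, stand cis to each other; whether the bond is labelled E or Z depends only on the priority ranks of its groups.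

The two bonds that break are C2-S4 and C6-S4. S4 leaves with both its oxygen atoms as `O=S=O`. Along the carbon atoms, C2-C9 rises to a double bond, and C10-C6 rises to a double bond. C9-C1 drops to a single bond, and C8-C10 drops to a single bond. C1-C8 rises to a double bond. The seven-membered ring of `C[C:1]1=[CH:9][CH2:2][S:4](=O)(=O)[CH2:6][CH:10]=[C:8]1c1ccccn1` is gone in the triene `[CH2:2]=[CH:9]/[C:1](C)=[C:8](\[CH:10]=[CH2:6])c1ccccn1`, an open chain in which C2 and C6 are methylene ends, each bearing two hydrogens and a double bond to its neighbour.

Counted from the reactant at its lowest located minimum: electronic energies, gas phase, geometries from B3LYP-D3(BJ)/def2-SVP throughout. At M06-2X/def2-TZVP this step's barrier is 37.4 kcal/mol, at ωB97M-V/def2-TZVP 40.4 kcal/mol: a move by +3.0 kcal/mol. Among the 109 steps of its class computed alike the median move is +2.7 kcal/mol; between +2.5 kcal/mol and +3.0 kcal/mol lie eight of ten: this step lies at the upper edge of that span. For a next step of this class computed alike, add the class's median to its barrier at M06-2X/def2-TZVP and allow 0.3 kcal/mol either way for the barrier at ωB97M-V/def2-TZVP: the sum lay that near in eight of ten or more of the steps counted. This step's own two misses: 3.0 kcal/mol with nothing added, 0.3 kcal/mol with the median added (40.1 kcal/mol against 40.4 kcal/mol); the second is within the allowance. This step belongs to the 109 steps counted.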